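The forecaster could see the drawn structures, the list of bonds that change, the method and the medium; it could see no length, no bond order and no energy. The reactant `O=[CH:7][O:3][CH2:6][CH:2]=[O:8]` carries an aldehyde group at C2 and a formate ester group at C7, joined through the methylene carbon C6 and the ester oxygen O3. On the product side stand `[O:3]=[CH2:6]`, `O=[CH2:7]` and `[O+:8]#[C-:2]`. Between the two pictures C7-H2 forms, while C2-H2, O3-C7 and C2-C6 break. The reacting atoms C2, H2, C7, O3 and C6 form a ring of five atoms at the transition state.

The forecaster reasoned that the small ring would force a bent hydrogen transfer. It thought that C7 should be a poor place for the hydrogen to arrive, because C7 would have to give up its bond to O3 while H2 comes in. The forecaster expected the substituents to offer no help of note. It reasoned that related fragmentations that expel carbon monoxide from aldehydes should set the scale of the barrier, and it expected the functional in use to bring that scale down somewhat. For the geometry, the forecaster pictured the hydrogen in flight, with C2-H2 expected to be stretched only in part. It reasoned that C2-C6 should be strongly elongated, since the bond from the acyl carbon was thought to weaken as the hydrogen departs. The forecaster judged that the barrier would stand well above the products and that the hydrogen would be only partly transferred, so it concluded that the transition state should be central.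

The saddle point and the energies at B97-D3/def2-mSVP are those of the data set of Grambow, Pattanaik and Green: electronic energies in the gas phase, each side as the set optimised it, the molecules of a side together as one complex. The set checked that the motion of the imaginary mode fits the bonds that change and reports no path followed down from the saddle point. Bond orders (Wiberg, IAO basis) and IAO charges are ours, at B3LYP-D3(BJ)/def2-SVP on the set's geometries, as is any energy named at that level.

The hydrogen transfer is taken up at the bond that H2 gives up. The optimised reactant has a C2-H2 distance of 1.12 Å in the reactant, and the saddle point has a C2-H2 distance of 1.62 Å at the transition state. On this length: the forecast of 1.35 Å for C2-H2 is 0.27 Å shorter than the calculated value. On the two bonds to the hydrogen, C7-H2 at the transition state, 1.24 Å, is shorter than C2-H2, 1.62 Å. The carbon-carbon bond is the next to ask about. The calculation gives a C2-C6 distance of 1.52 Å in the reactant and a C2-C6 distance of 1.88 Å at the transition state. The forecast of 2.10 Å for C2-C6 is 0.22 Å longer than the calculated value. The ester bond shows an O3-C7 distance of 1.36 Å in the reactant and an O3-C7 distance of 1.88 Å at the transition state.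

The bond orders tell how much of each bond is present at the saddle point. Among the breaking bonds, the bond order of O3-C7 at the transition state, 0.38, is larger than that of C2-H2, 0.26, and the bond order of C2-C6 at the transition state, 0.55, is larger than that of O3-C7, 0.38. The new bond to hydrogen has a bond order of 0.64 for C7-H2 at the transition state. The two carbon-oxygen bonds that gain in computed order show a bond order of 2.29 for O8-C2 and a bond order of 1.38 for C6-O3. As shares of the whole change, C2-H2 has made 71% of its change in bond order, and C2-C6 has made 44% of its change in bond order. At the transition state, C7-H2, C2-H2 and O3-C7 are about equally far along. On average the four forming and breaking bonds stand at 63% of their change in bond order at the transition state. As to where the saddle point stands between the two sides, the blind forecast that the transition state would be central does not hold: this is a late transition state.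

The vibrational analysis of the saddle point yields a single imaginary frequency of 561i cm-1. The energies come next. The fragmentation has a reaction energy of 33.1 kcal/mol. For the back reaction there is a reverse barrier above the products' complex that comes to 28.4 kcal/mol. In the forward direction the computed result is a 61.5 kcal/mol barrier above the reactant. For this height, the blind forecast of 80.0 kcal/mol for the barrier lies 18.5 kcal/mol over the calculated value.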